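In `C[N+:9](=[CH2:6])[N-:2]C(=O)C(F)(F)F.CS(=O)(=O)/[CH:1]=[CH:7]/C>>CS(=O)(=O)[C@@H:1]1[CH2:6][N:9](C)[N:2](C(=O)C(F)(F)F)[C@H:7]1C` two bonds have to be made, C6-C1 and N2-C7, and none is drawn as broken outright; C6-N9 drops to a single bond and C1-C7 drops to a single bond. The step drawn here, read from left to right, is a 1,3-dipolar cycloaddition of an azomethine imine to an alkene.

On the left, `C[N+:9](=[CH2:6])[N-:2]C(=O)C(F)(F)F` carries a methyl group and the methylene carbon C6 on the positively charged N9, and the negatively charged N2 bears a carbonyl group that ends in a trifluoromethyl group. The alkene `CS(=O)(=O)/[CH:1]=[CH:7]/C` has the methylsulfonyl group on C1 and a methyl group on C7, and these two groups stand trans across C1-C7 as drawn. Each new bond joins an atom of one partner to an atom of the other: C6 goes to C1, and N2 goes to C7.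

On the right, `CS(=O)(=O)[C@@H:1]1[CH2:6][N:9](C)[N:2](C(=O)C(F)(F)F)[C@H:7]1C` is neutral and holds a five-membered ring. In that ring N9 and N2 are neighbours, C6 links N9 to C1, and C7 links C1 to N2. N9 keeps its methyl group, N2 keeps its acyl group, and C1 and C7 are drawn as stereocentres.

The drawing leaves the energies and the geometry of the path to the calculation. The transition state followed here is the exo one, with the methylsulfonyl group as the reference group. The path runs in one stage.

Two conventions apply from here on. For the bonds, the bond orders are of Wiberg's kind, in the IAO basis and the charges are IAO charges. For the energies, unless something else is named, an energy here is an electronic energy at B3LYP-D3(BJ)/def2-SVP in the gas phase, and a barrier is counted from the complex of the two partners.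

Where does the transition state lie on the path? The transition state comes at 48% of the stretch of the path in which the bonds change. What do C6-C1 and N2-C7 measure at that point? Once 48% of the stretch of the path in which the bonds change lies behind, the electronic energy at B3LYP-D3(BJ)/def2-SVP in the gas phase has come to 16.7 kcal/mol above the complex of the two partners; C6-C1 measures 2.23 Å (bond order 0.36), N2-C7 measures 2.22 Å (0.31).

How far have the two forming bonds come there? The two forming bonds have made 35% of their change in bond order at the transition state, on average: by that measure (under 40% early, over 60% late) it is early; where it lies on the way, in per cent of the stretch, is another measure.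

And how high is the climb to this saddle point? The calculation gives a barrier of 16.7 kcal/mol at B3LYP-D3(BJ)/def2-SVP in the gas phase, in electronic energy, above the complex of the two partners. Beside it stands a barrier of 19.5 kcal/mol at ωB97M-V/def2-TZVP//B3LYP-D3(BJ)/def2-SVP in the gas phase, in electronic energy, above the complex of the two partners.

Where do C6-C1 and N2-C7 stand towards the close of that stretch? Once 98% of the stretch of the path in which the bonds change lies behind, the electronic energy at B3LYP-D3(BJ)/def2-SVP in the gas phase has come to 13.1 kcal/mol below the complex of the two partners; C6-C1 measures 1.59 Å (bond order 0.94), N2-C7 measures 1.63 Å (0.86).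

The point at 98% of that stretch is not the path's end: its energy stands 12.2 kcal/mol above the minimum at the product end of the path. The step as a whole carries a -25.3 kcal/mol reaction energy at B3LYP-D3(BJ)/def2-SVP in the gas phase, in electronic energy, between the minima at the two ends of the path.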